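Start with what the drawing alone allows. In `[cH:7]1[cH:8][n:4][n:3][cH:2][n:11]1`, C2 stands between N3 and N11, and C8 stands between C7 and N4; each of the two carries one hydrogen. In `[CH2:9]=[CH:6]C(C)(C)C`, the tert-butyl group sits on C6, while C9 is a bare methylene end. Two bonds form on the way to `CC(C)(C)[C@@H:6]1[CH2:9][C@H:2]2[N:11]=[CH:7][C@@H:8]1[N:4]=[N:3]2`: C8-C6 and C2-C9. N4-N3 rises to a double bond, C7-N11 rises to a double bond, and C6-C9 drops to a single bond.

The drawing says which bonds change, but what does that cost? The forecaster reasoned that the ring would act as an electron-poor diene in one concerted step. The forecaster thought that the alkene, with no strong donor, would leave the orbital gap wide. It argued that the tert-butyl group would push the barrier up at a forming bond. From the structures, the cycloaddition should be sluggish. Turning two pi bonds into two sigma bonds should release energy, but the forecaster expected the lost ring stabilisation and the tense bicyclic frame to offset part of that. The step should still end below its start.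

Before any number can be trusted, what exactly is being counted? Here, barriers are counted from the separated molecules; unless something else is named they are given in electronic energy, in the gas phase, at ωB97M-V/def2-TZVP//B3LYP-D3(BJ)/def2-SVP. The climb to the saddle point comes to a barrier of 20.8 kcal/mol in electronic energy above the separated molecules at ωB97M-V/def2-TZVP//B3LYP-D3(BJ)/def2-SVP in the gas phase. The blind forecast of 27.0 kcal/mol for the barrier in electronic energy above the separated molecules at ωB97M-V/def2-TZVP//B3LYP-D3(BJ)/def2-SVP in the gas phase was 6.2 kcal/mol too high.

And what of the two ends of the step? The calculation places them at a reaction energy of -18.4 kcal/mol in electronic energy between the separate, relaxed molecules of the two sides at ωB97M-V/def2-TZVP//B3LYP-D3(BJ)/def2-SVP in the gas phase. The blind forecast of -15.0 kcal/mol for the reaction energy in electronic energy between the separate, relaxed molecules of the two sides at ωB97M-V/def2-TZVP//B3LYP-D3(BJ)/def2-SVP in the gas phase was 3.4 kcal/mol too high.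

How firmly is the barrier tied to the method? Keep the geometries and vary only the energy evaluation: on the geometries optimised at B3LYP-D3(BJ)/def2-SVP, the saddle point's and those of the minima on both sides, the barrier in electronic energy above the separated molecules in the gas phase comes to 16.9 kcal/mol at B3LYP-D3(BJ)/def2-SVP, 21.0 kcal/mol at B3LYP-D3(BJ)/def2-TZVP, 13.3 kcal/mol at PBE0-D3(BJ)/def2-SVP, 16.3 kcal/mol at PBE0-D3(BJ)/def2-TZVP and 20.8 kcal/mol at ωB97M-V/def2-TZVP. One move in basis set alone is the first thing to check: set against B3LYP-D3(BJ)/def2-SVP, B3LYP-D3(BJ)/def2-TZVP//B3LYP-D3(BJ)/def2-SVP raises the barrier, counted from the separated molecules, by 4.1 kcal/mol, both in electronic energy in the gas phase. Changing the functional instead, set against B3LYP-D3(BJ)/def2-SVP, PBE0-D3(BJ)/def2-SVP//B3LYP-D3(BJ)/def2-SVP lowers the barrier, counted from the separated molecules, by 3.6 kcal/mol, both in electronic energy in the gas phase. Changing both, set against B3LYP-D3(BJ)/def2-SVP, PBE0-D3(BJ)/def2-TZVP//B3LYP-D3(BJ)/def2-SVP moves the barrier, counted from the separated molecules, by 0.6 kcal/mol, which counts as about the same, both in electronic energy in the gas phase.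

One question remains: what does a surrounding continuum do? Two models and two solvents were tried. Going from the gas phase to a conductor-like polarizable continuum model of acetonitrile at B3LYP-D3(BJ)/def2-SVP, in electronic energy, moves the barrier, counted from the separated molecules, by 0.2 kcal/mol, which counts as about the same. In the same solvent, going from the gas phase to the SMD (solvation model based on density) continuum model of acetonitrile at B3LYP-D3(BJ)/def2-SVP, in electronic energy, raises the barrier, counted from the separated molecules, by 1.1 kcal/mol. Changing the solvent, going from the gas phase to a conductor-like polarizable continuum model of toluene at B3LYP-D3(BJ)/def2-SVP, in electronic energy, moves the barrier, counted from the separated molecules, by 0.2 kcal/mol, which counts as about the same. Finally, going from the gas phase to the SMD (solvation model based on density) continuum model of toluene at B3LYP-D3(BJ)/def2-SVP, in electronic energy, raises the barrier, counted from the separated molecules, by 1.9 kcal/mol.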